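`C=C[N:7]=[N+:5]=[N-:2].CCOC[C:8]#[CH:1]>>C=C[n:7]1[n:5][n:2][cH:1][c:8]1COCC`

`COC[N:7]=[N+:5]=[N-:2].CCOC[C:8]#[CH:1]>>CCOC[c:8]1[n:7](COC)[n:5][n:2][cH:1]1`

One class holds both reactions shown: taken from left to right as drawn, either one is a 1,3-dipolar cycloaddition of an azide to an alkyne.

Both reactions share one left-hand partner, the terminal alkyne `CCOC[C:8]#[CH:1]`, whose triple bond joins C8, the carbon bearing the ethoxymethyl chain, to C1, the carbon bearing hydrogen. The other left-hand partner is an azide with the nitrogen chain N7, N5, N2: `C=C[N:7]=[N+:5]=[N-:2]` in the vinyl member and `COC[N:7]=[N+:5]=[N-:2]` in the methoxymethyl member. The right-hand side of each reaction is a single molecule with a five-membered ring of three nitrogen atoms and two carbon atoms: `C=C[n:7]1[n:5][n:2][cH:1][c:8]1COCC` in the vinyl member and `CCOC[c:8]1[n:7](COC)[n:5][n:2][cH:1]1` in the methoxymethyl member. In both reactions, the right-hand side has two bonds that the left-hand side lacks: N7-C8 and N2-C1, which close the ring. No link between labelled atoms is gone: the three nitrogen atoms remain a chain, and C8 and C1 remain joined, with the triple bond of the left-hand side no longer drawn. The one group that is changed is the substituent on N7: vinyl in the vinyl member, methoxymethyl in the methoxymethyl member. On the left-hand side, this group sits directly on N7, an atom that gains a bond. On the right-hand side, it sits on the same atom, now a ring atom bonded to C8.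

Structures are not part of the comparison: reactants and products are those optimised at B3LYP-D3(BJ)/def2-SVP for both levels; neither the kind of energy nor the medium changes: each number is an electronic reaction energy in the gas phase; right-hand side less left-hand side, taken between the separate, relaxed molecules of the two sides: that is either member's reaction energy; lower means more negative or less positive, and a lower member is named only where the two differ by more than 1.0 kcal/mol. The vinyl member's reaction energy at M06-2X/def2-TZVP amounts to -70.6 kcal/mol, the methoxymethyl member's to -73.3 kcal/mol, so that the methoxymethyl member lies 2.7 kcal/mol lower. The reaction energies at ωB97M-V/def2-TZVP are -73.9 kcal/mol (the vinyl member) and -76.7 kcal/mol (the methoxymethyl member): the methoxymethyl member is lower in reaction energy by 2.8 kcal/mol. The difference, the methoxymethyl member's reaction energy less the vinyl member's, is itself a reaction energy: that of a formal exchange, the methoxymethyl member's reaction run forwards and the vinyl member's run backwards. Putting ωB97M-V/def2-TZVP in place of M06-2X/def2-TZVP shifts the vinyl member's reaction energy by -3.3 kcal/mol and the methoxymethyl member's by -3.4 kcal/mol; the difference between the two changes by 0.1 kcal/mol, from -2.7 kcal/mol to -2.8 kcal/mol. The count for this class covers 697 pairs built from 504 reactions: the median sizes are 3.5 kcal/mol for the shift of a reaction energy and 0.2 kcal/mol for the change of a difference; in eight pairs out of ten the change stays at 0.4 kcal/mol or less; a lower member is named at M06-2X/def2-TZVP in 469 pairs; at ωB97M-V/def2-TZVP that member stays lower in 432, gives way in none, and the call is too close in 37; this pair is one of the pairs counted for the class. For a pair of the class that was not counted, the difference at M06-2X/def2-TZVP is kept as the estimate at ωB97M-V/def2-TZVP, with 0.4 kcal/mol either way covering eight cases out of ten; the lower member stays the lower in 432 of 469 pairs that can be ranked; one reaction energy alone shifts by 3.5 kcal/mol in the median, at least double the 0.2 kcal/mol of a difference; whether either level is right in itself, these counts do not say. In this pair the difference changes by 0.1 kcal/mol, within the rule's 0.4 kcal/mol; the ranking is the same both times: the methoxymethyl member lies lower at M06-2X/def2-TZVP and at ωB97M-V/def2-TZVP.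

How often such an estimate holds was counted on some computed cases of the class; for further cases it may hold less often.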